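How high is the barrier when a chlorine-bearing benzene ring swings through the plane of the ring it hangs on? Start with the drawing of compound P: `[cH:7]1cc(NC(c2n(ncc2)C)=O)n[c:2]([c:4]1-[c:6]1[c:8](ccc[cH:5]1)[Cl:1])[NH2:3]`. Its axis, C6-C4, joins a carbon of the benzene ring to a carbon of a pyridine ring. Further out, the pyridine carries an amide nitrogen on the far side of its ring nitrogen, and the amide carbonyl leads on to a methyl-bearing pyrazole. Now compound Q: `c1c([C:18]([c:13]2[n:15]([c:11](nc2)N)-[c:17]2[cH:14]ccc[c:12]2Cl)=O)ccc(C)c1`. Here the axis, N15-C17, joins the same kind of benzene ring to a nitrogen of an imidazole ring. C18 is a ketone carbon, and its far side holds a benzene ring with a methyl group opposite the attachment point.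

The neural network potential OrbMol v2 produced both energies and geometries. Start with what the drawings share at the moving part: a chlorine-bearing benzene ring on the axis, and a partner ring in which C2 and C11 each sit beside a ring nitrogen. Each shows a biaryl-type turn through the plane. What differs there: P turns about a bond between carbons and Q about a bond from nitrogen to carbon, and the partner is a pyridine in P and an imidazole in Q. These molecules differ in more than the groups next to the axis. Keep the amide arm and the ketone arm in mind for that reason.

Now walk through P, from the atoms to the energy. Next to the axis of compound P, C8 bears a chlorine, C5 bears a hydrogen, C2 bears an amino group and C7 bears a hydrogen. At the saddle point C8 of compound P faces C7 and C5 faces C2. Next come the numbers along the path. The angle between the two ring planes of compound P is about 65° in the form it leaves, 7° at the transition state and about 70° in the form it reaches. At the saddle point the dihedral angle C8-C6-C4-C2 of compound P comes to 173°. On to the contacts at the top. On the edge where C8 of compound P faces C7, the closest contact at the transition state is Cl1···H7 at 2.26 Å. At the transition state, where C5 of compound P meets C2, H5···H3 is down to 1.81 Å. Then a look at the frame holding the axis. C6-C4 of compound P reads 1.50 Å in the transition structure, against 1.48 Å in the form it leaves and 1.49 Å in the form it reaches. The angle C6-C4-C7 of compound P stays at 122° throughout. Time for the energies. The zero is the starting form, in gas-phase electronic energy. The calculation finds a barrier of 16.5 kcal/mol for compound P. A single starting conformer stands behind each barrier. End minus start of compound P is 0.4 kcal/mol, too little to call one the lower.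

Over to Q, with the same walk. Around N15-C17 of compound Q, C11 bears an amino group, C13 bears an acyl carbon, C14 bears a hydrogen and C12 bears a chlorine. At the saddle point C13 of compound Q faces C14 and C11 faces C12. At the saddle point the twist about N15-C17 of compound Q comes to 9°; it is about 60° in the form it leaves and about 65° in the form it reaches. On the edge where C13 of compound Q faces C14, the closest contact at the saddle point is C18···H14 at 2.12 Å. The search over this path lands on a saddle point 27.5 kcal/mol above the start for compound Q. The step of compound Q ends 1.8 kcal/mol above its start. The potential was trained to match ωB97M-V with def2-TZVPD. Keep this caveat in view when the drawings go side by side. Each molecule has one computed saddle point here, and more may exist. On the page, the pair reads as a carbon axis beside a pyridine against a nitrogen axis in an imidazole with a ketone carbon at its edge. From compound P to compound Q the barrier goes up by 11.0 kcal/mol.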